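`O=[C:5]([N:1]=[N+:3]=[N-:8])[c:2]1cccc(F)c1>>[N:8]#[N:3].O=[C:5]=[N:1][c:2]1cccc(F)c1`

`COc1cccc[c:2]1[C:5](=O)[N:1]=[N+:3]=[N-:8]>>COc1cccc[c:2]1[N:1]=[C:5]=O.[N:3]#[N:8]`

The two reactions drawn here belong to one class: read from left to right, each is a Curtius rearrangement.

One thing differs between the two structures: the aryl group on C5, a 3-fluorophenyl ring in the 3-fluorophenyl member and a 2-methoxyphenyl ring in the 2-methoxyphenyl member. Each starting molecule is an acyl azide. The carbonyl carbon C5 carries its oxygen, the ring through C2, and the azide chain running from N1 through N3 to N8. The bond changes as drawn are the same in both reactions. C2-N1 forms, while C2-C5 and N1-N3 break. C5-N1 rises to a double bond, and C5 ends up doubly bonded to both N1 and its oxygen. N3-N8 rises to a triple bond, and N3 and N8 leave as a molecule of nitrogen. The changed group is attached through C2, the ring atom that loses its bond to C5 and gains one to N1. In the 2-methoxyphenyl member, the methoxy group stands on the ring carbon next to C2. In the 3-fluorophenyl member, the fluorine stands two ring bonds away from C2. Each reaction gives nitrogen and an aryl isocyanate carrying the same ring.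

The two barriers have the same kind of zero: the reactant at its lowest located minimum; gaps of 1.0 kcal/mol or less are left uncalled; the barriers are given in electronic energy, all of them at B3LYP-D3(BJ)/def2-SVP; the energies in both media rest on the geometries optimised in the gas phase.

The barriers in the gas phase are 41.1 kcal/mol for the 3-fluorophenyl member and 36.2 kcal/mol for the 2-methoxyphenyl member; the 2-methoxyphenyl member's is the lower by 4.9 kcal/mol.

The 3-fluorophenyl member's barrier stands at 39.8 kcal/mol and the 2-methoxyphenyl member's at 35.1 kcal/mol in a conductor-like polarizable continuum model of toluene: the 2-methoxyphenyl member has the lower barrier, by 4.7 kcal/mol.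

Going from the gas phase to the conductor-like model of toluene, the barrier of the 3-fluorophenyl member moves by -1.3 kcal/mol, that of the 2-methoxyphenyl member by -1.1 kcal/mol; taken as the 2-methoxyphenyl member's barrier less the 3-fluorophenyl member's, the gap is -4.9 kcal/mol in the gas phase and -4.7 kcal/mol in the conductor-like model of toluene, a move of 0.2 kcal/mol.

With 238 pairs of 183 reactions of this class counted, a single barrier moves by a median of 0.8 kcal/mol, the gap of a pair by a median of 0.1 kcal/mol, signs left aside; eight of ten gaps stay within 0.3 kcal/mol; where the gap is called in the gas phase, in 100 pairs, the order holds in the conductor-like model of toluene in 91, turns in none and is too close to call in 9; this pair is one of those counted.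

For a further pair of this class, take the gap in the gas phase as the estimate of the gap in the conductor-like model of toluene, usually to within 0.3 kcal/mol; a barrier by itself moves by 0.8 kcal/mol in the median, at least twice as far as a gap (0.1 kcal/mol); none of these numbers says how accurate the continuum model is.

This pair's own move of the gap, 0.2 kcal/mol, lies within the 0.3 kcal/mol that covers eight cases of ten; the pair's order holds: the 2-methoxyphenyl member has the lower barrier in the gas phase and in the conductor-like model of toluene.

How often such an estimate holds was counted on some computed cases of the class; for further cases it may hold less often.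

B3LYP-D3(BJ)/def2-SVP puts the gas-phase barriers too high: on the same geometries ωB97M-V/def2-TZVP gives 31.9 kcal/mol for the 3-fluorophenyl member and 27.3 kcal/mol for the 2-methoxyphenyl member.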